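Let's take one saddle point through several levels of theory, and start, as always, with the drawing. Here is the step: `N#Cc1cccc([N:5]=[N+:6]=[N-:8])c1.COC[C:2]#[CH:7]>>COC[c:2]1[n:8][n:6][n:5](-c2cccc(C#N)c2)[cH:7]1`. What stands on the reacting atoms? At one end of the azide, N5 carries a benzene ring, and that ring has a cyano group meta to the nitrogen. N6 is the middle atom of the chain, and N8 is the bare terminal nitrogen. On the alkyne, C7 is the terminal carbon with its one hydrogen, and C2 carries a methoxymethyl group.

Which bonds must form? Read the product: N5 is bonded to C7, and N8 to C2, and those are the two new bonds. The step drawn here, read from left to right, is a 1,3-dipolar cycloaddition of an azide to an alkyne. Count the atoms of the new ring in the product and you reach five: three nitrogens and two carbons. C7 keeps its hydrogen, and C2 keeps the methoxymethyl group.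

Two questions are open. How high is the barrier for this step? And how much does that number change when you change the level of theory?

The saddle point and the minima on both sides were optimised at B3LYP-D3(BJ)/def2-SVP in the gas phase. Every other level you meet today is a single point on those optimised structures. Unless something else is named, barriers are counted from the separated molecules and given in electronic energy, in the gas phase, at B3LYP-D3(BJ)/def2-SVP.

What does each single point do to the number? We take the shifts before the barriers. Begin with the first of three levels that share one basis set: going from B3LYP-D3(BJ)/def2-SVP to B3LYP/6-31G(d)//B3LYP-D3(BJ)/def2-SVP, in electronic energy in the gas phase, raises the barrier, counted from the separated molecules, by 3.7 kcal/mol. Staying with that basis set, going from B3LYP-D3(BJ)/def2-SVP to B3LYP-D3(BJ)/6-31G(d)//B3LYP-D3(BJ)/def2-SVP, in electronic energy in the gas phase, lowers the barrier, counted from the separated molecules, by 1.5 kcal/mol. The third of the three is a different method again, and going from B3LYP-D3(BJ)/def2-SVP to M06-2X/6-31G(d)//B3LYP-D3(BJ)/def2-SVP, in electronic energy in the gas phase, raises the barrier, counted from the separated molecules, by 4.3 kcal/mol. Now method and basis set both change: going from B3LYP-D3(BJ)/def2-SVP to ωB97M-V/def2-TZVP//B3LYP-D3(BJ)/def2-SVP, in electronic energy in the gas phase, raises the barrier, counted from the separated molecules, by 6.0 kcal/mol. One level remains, and going from B3LYP-D3(BJ)/def2-SVP to ωB97X-D/6-311+G(d,p)//B3LYP-D3(BJ)/def2-SVP, in electronic energy in the gas phase, raises the barrier, counted from the separated molecules, by 5.8 kcal/mol.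

How high, then, is the barrier at each level? On the geometries optimised at B3LYP-D3(BJ)/def2-SVP, the saddle point's and those of the minima on both sides, the barrier in electronic energy above the separated molecules in the gas phase comes to 12.5 kcal/mol at B3LYP-D3(BJ)/def2-SVP, 16.2 kcal/mol at B3LYP/6-31G(d), 11.0 kcal/mol at B3LYP-D3(BJ)/6-31G(d), 16.8 kcal/mol at M06-2X/6-31G(d), 18.5 kcal/mol at ωB97M-V/def2-TZVP and 18.3 kcal/mol at ωB97X-D/6-311+G(d,p).

Now turn to the two ends of the step. How much energy separates the relaxed molecules on the left from the relaxed product on the right? The calculation arrives at a reaction energy of -72.6 kcal/mol at B3LYP-D3(BJ)/def2-SVP in the gas phase, in electronic energy, between the separate, relaxed molecules of the two sides, and then at a reaction energy of -68.9 kcal/mol at B3LYP/6-31G(d)//B3LYP-D3(BJ)/def2-SVP in the gas phase, in electronic energy, between the separate, relaxed molecules of the two sides. Two further single points give a reaction energy of -74.1 kcal/mol at B3LYP-D3(BJ)/6-31G(d)//B3LYP-D3(BJ)/def2-SVP in the gas phase, in electronic energy, between the separate, relaxed molecules of the two sides and a reaction energy of -77.6 kcal/mol at M06-2X/6-31G(d)//B3LYP-D3(BJ)/def2-SVP in the gas phase, in electronic energy, between the separate, relaxed molecules of the two sides. The remaining two levels give a reaction energy of -73.0 kcal/mol at ωB97M-V/def2-TZVP//B3LYP-D3(BJ)/def2-SVP in the gas phase, in electronic energy, between the separate, relaxed molecules of the two sides and a reaction energy of -73.7 kcal/mol at ωB97X-D/6-311+G(d,p)//B3LYP-D3(BJ)/def2-SVP in the gas phase, in electronic energy, between the separate, relaxed molecules of the two sides.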